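The starting material `C[CH:8]1C[N:7]=[CH:1][O:9]1` is a five-membered ring. Going round it, C8 carries a methyl group and is bonded to the ring oxygen O9; O9 is bonded to C1, a carbon with one hydrogen; C1 is double-bonded to the ring nitrogen N7; and N7 is tied back to C8 through an unlabelled methylene carbon. The product `C[CH:8]1C[N:7]1[CH:1]=[O:9]` is a three-membered ring made of N7, that same methylene carbon and C8, still with its methyl group. C1 now hangs outside the ring on N7 as a formyl group, with O9 as its carbonyl oxygen.

Reading one drawing against the other, four bonds are involved. C8-N7 forms. C8-O9 breaks. C1-O9 rises to a double bond, and C1-N7 drops to a single bond. The four reacting atoms C8, N7, C1 and O9 make up a ring of four atoms at the transition state, so C8 is handed across from one end of the three-atom unit N7, C1, O9 to the other.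

Several things are open. How high is the barrier? Where on the way does the transition state lie? Does C8 let go of O9 and take hold of N7 in one motion, or does one of the two changes run ahead of the other?

A word on conventions comes before any number: the level is B3LYP-D3(BJ)/def2-SVP in the gas phase and the energies are given in electronic energy, unless something else is named; a barrier is counted from the minimum at the reactant end of the path. For the bonding figures, the charges are IAO charges and the bond orders are of Wiberg's kind, in the IAO basis.

Now walk the path from the reactant end. The thing to watch at C8 is its two partners, the oxygen it is bonded to in the five-membered ring and the nitrogen across from it. The calculation finds that at 23% of the stretch of the path in which the bonds change the electronic energy at B3LYP-D3(BJ)/def2-SVP in the gas phase is 35.6 kcal/mol above the minimum at the reactant end of the path, with C8-N7 at 2.35 Å (bond order 0.07), C8-O9 at 2.04 Å (0.61).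

Next comes the question of the top. According to the calculation, the transition state lies at 58% of the stretch of the path in which the bonds change. The climb to it comes out as a barrier of 53.6 kcal/mol in electronic energy above the minimum at the reactant end of the path at B3LYP-D3(BJ)/def2-SVP in the gas phase. A second treatment of the energy on the same geometries gives a barrier of 58.6 kcal/mol in electronic energy above the minimum at the reactant end of the path at ωB97M-V/def2-TZVP//B3LYP-D3(BJ)/def2-SVP in the gas phase.

Beyond the top, look at C8 again and ask which of its two partners now holds it, and how much of the energy has been given back. The calculation finds that at 76% of the stretch of the path in which the bonds change the electronic energy at B3LYP-D3(BJ)/def2-SVP in the gas phase is 48.4 kcal/mol above the minimum at the reactant end of the path, with C8-N7 at 1.93 Å (bond order 0.66), C8-O9 at 2.55 Å (0.06).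

That leaves the question of sequence for the two bonds at C8, and the calculation answers it directly: along the path C8-N7 lags behind C8-O9.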